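In the reactant `C[C:3]1([O:2]N)[O:7][CH:9]1N` a three-membered ring joins C3, O7 and C9. C3 carries a methyl group and the aminooxy group, which is attached through O2. C9 carries a hydrogen and an amino group. In the product `C[C:3](=[O:7])[CH:9](N)[O:2]N` the ring is gone, and the aminooxy group stands on C9 beside the amino group. Reading one structure against the other gives the list of changes: C9-O2 forms, C9-O7 breaks, C3-O2 breaks, and C3-O7 rises to a double bond. The reacting atoms C3, O2, C9 and O7 make up a ring of four atoms at the transition state.

How would these changes be staggered? The forecaster reasoned that an oxygen bound to nitrogen makes a weak link to carbon, so that C3-O2 should be the first bond to stretch. It reasoned that positive character would then build up on C3 and that a lone pair of O7 would push toward C3. That donation was expected to weaken C9-O7 in turn, with the amino group on C9 expected to stabilise the electron deficiency arising there. The forecaster pictured one transition state but two movements along the path: departure of the aminooxy group, then ring cleavage and recapture at C9. The transition state should, in the forecaster's view, lie about midway. For the barrier the forecaster thought that the cost of heterolysis would be only partly offset by ring opening and by the amino group.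

Two conventions are needed for following the path. For the bonds, bond orders are Wiberg bond orders in the IAO basis. For the energies, what follows is electronic energy at B3LYP-D3(BJ)/def2-SVP in the gas phase wherever nothing else is named, with each barrier counted from the minimum at the reactant end of the path.

The place to start is the reactant end, where the three bonds to watch are the two that attach O2 and O7 to the carbon skeleton and the still open contact between C9 and O2: 1% into the stretch of the path in which the bonds change, the electronic energy at B3LYP-D3(BJ)/def2-SVP in the gas phase stands at 4.1 kcal/mol above the minimum at the reactant end of the path; C9-O2 is 2.46 Å long (bond order 0.04), C9-O7 is 1.62 Å long (0.72), C3-O2 is 1.40 Å long (0.95).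

The next question is where the top of the path lies. The calculation gives a barrier in electronic energy above the minimum at the reactant end of the path at B3LYP-D3(BJ)/def2-SVP in the gas phase that comes to 22.7 kcal/mol. On the same geometries it also gives a barrier in electronic energy above the minimum at the reactant end of the path at ωB97M-V/def2-TZVP//B3LYP-D3(BJ)/def2-SVP in the gas phase that comes to 26.0 kcal/mol. On the height: the blind forecast of 33.0 kcal/mol for the barrier in electronic energy above the minimum at the reactant end of the path at B3LYP-D3(BJ)/def2-SVP in the gas phase was 10.3 kcal/mol too high. On the location of the top, the transition state comes at 47% of the stretch of the path in which the bonds change, and the blind forecast that the transition state would be central holds: judged by how far the bond changes have come, the transition state is central.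

Beyond the top, the thing to look at is how the aminooxy oxygen is shared between its old carbon and its new one, and what remains of the ring bond: 75% into the stretch of the path in which the bonds change, the electronic energy at B3LYP-D3(BJ)/def2-SVP in the gas phase stands at 9.8 kcal/mol above the minimum at the reactant end of the path; C9-O2 is 1.82 Å long (bond order 0.56), C9-O7 is 2.36 Å long (0.06), C3-O2 is 1.96 Å long (0.23).

Which of the two breaking bonds goes first can be read from their midpoints. For the ring bond, C9-O7 is half changed at 21% of the stretch of the path in which the bonds change. For the bond to the aminooxy group, C3-O2 is half changed at 56% of that stretch. On the sequence: the blind forecast that C3-O2 would change before C9-O7 along the path does not hold: along the path C3-O2 lags behind C9-O7. On the shape of the path: the forecast that the path would run in two stages does not hold: the path runs in one stage.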